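The bonds to settle are read off `CO[Si:9]C.Fc1cccc([SiH3:3])c1>>CO[Si@@H:9](C)[SiH2:3]c1cccc(F)c1`: Si9-Si3 forms, Si9-H3 forms, and Si3-H3 breaks.

As drawn, from left to right, this step is an insertion of a silylene into the Si-H bond of a hydrosilane.

In `CO[Si:9]C`, the atom Si9 carries a methoxy group and a methyl group. In `Fc1cccc([SiH3:3])c1`, the atom Si3 carries the fluorinated ring and three hydrogens, and H3 is one of those three. The product `CO[Si@@H:9](C)[SiH2:3]c1cccc(F)c1` has four groups on Si9: the methoxy group, the methyl group, H3 and Si3, which keeps its ring and two hydrogens.

What stands open is how high the saddle point on this path lies. Does one saddle point carry one barrier or several? And how does the answer depend on the kind of energy quoted?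

The height comes first, and it needs a stated footing. Here the level is ωB97M-V/def2-TZVP//B3LYP-D3(BJ)/def2-SVP in the gas phase, energies are told in electronic energy and a barrier is measured from the complex of the two partners, save where something else is named. On that footing the step has a 10.9 kcal/mol barrier at ωB97M-V/def2-TZVP//B3LYP-D3(BJ)/def2-SVP in the gas phase, in electronic energy, above the complex of the two partners.

What does the zero-point term do to that number? Going from electronic energy to electronic energy with zero-point energy at B3LYP-D3(BJ)/def2-SVP in the gas phase moves the barrier, counted from the complex of the two partners, by 0.1 kcal/mol: the two values count as about the same. The step then shows a 10.8 kcal/mol barrier at ωB97M-V/def2-TZVP//B3LYP-D3(BJ)/def2-SVP in the gas phase, in electronic energy with zero-point energy, above the complex of the two partners.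

And what happens in enthalpy? Going from electronic energy to enthalpy at B3LYP-D3(BJ)/def2-SVP in the gas phase lowers the barrier, counted from the complex of the two partners, by 1.2 kcal/mol. The computed value is a 9.7 kcal/mol barrier at ωB97M-V/def2-TZVP//B3LYP-D3(BJ)/def2-SVP in the gas phase, in enthalpy, above the complex of the two partners.

What does free energy make of the same saddle point? Going from electronic energy to free energy (harmonic, 1 atm) at B3LYP-D3(BJ)/def2-SVP in the gas phase raises the barrier, counted from the complex of the two partners, by 2.4 kcal/mol. This kind of energy gives the step a 13.3 kcal/mol barrier at ωB97M-V/def2-TZVP//B3LYP-D3(BJ)/def2-SVP in the gas phase, in free energy (harmonic, 1 atm), above the complex of the two partners.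

Does the treatment of the low modes alter that value? Going from electronic energy to free energy (low modes after Grimme, 1 atm) at B3LYP-D3(BJ)/def2-SVP in the gas phase raises the barrier, counted from the complex of the two partners, by 1.5 kcal/mol. With the low modes treated this way, the step carries a 12.4 kcal/mol barrier at ωB97M-V/def2-TZVP//B3LYP-D3(BJ)/def2-SVP in the gas phase, in free energy (low modes after Grimme, 1 atm), above the complex of the two partners.

One choice remains, the standard state. For dissolved species, the standard state is the reference concentration at which the free energy of each species is counted.

What does a molar reference give for each treatment of the modes? The harmonic treatment gives a 13.3 kcal/mol barrier at ωB97M-V/def2-TZVP//B3LYP-D3(BJ)/def2-SVP in the gas phase, in free energy (harmonic, 1 M), above the complex of the two partners. The treatment of the low modes gives a 12.4 kcal/mol barrier at ωB97M-V/def2-TZVP//B3LYP-D3(BJ)/def2-SVP in the gas phase, in free energy (low modes after Grimme, 1 M), above the complex of the two partners.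

Where does the step lead, once the saddle point is passed?

The path has a -34.9 kcal/mol reaction energy at B3LYP-D3(BJ)/def2-SVP in the gas phase, in electronic energy, between the minima at the two ends of the path.

The calculation also finds a -34.4 kcal/mol reaction energy at ωB97M-V/def2-TZVP//B3LYP-D3(BJ)/def2-SVP in the gas phase, in electronic energy, between the minima at the two ends of the path.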